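`CO[B:1](OC)[CH2:5][C:2]#[C:9]C.[CH2:8]=[O:7]`

Two bonds have to be made, C9-C8 and B1-O7, and one has to be broken, C5-B1, in the step `CO[B:1](OC)[CH2:5][C:2]#[C:9]C.[CH2:8]=[O:7]>>CO[B:1](OC)[O:7][CH2:8][C:9](C)=[C:2]=[CH2:5]`. As drawn, from left to right, this step is a propargylboration of an aldehyde, in which the far end of the triple bond takes the carbonyl carbon over a ring of six. Two molecules stand on the left. The boron compound is a boronic ester: B1 carries two methoxy groups and the methylene carbon C5, and C5 is attached to C2, one end of the triple bond C9-C2. The other end, C9, bears a methyl group. Its partner is formaldehyde, in which the carbon C8 is double-bonded to the oxygen O7. One molecule stands on the right, an allene that bears a borate ester on its side chain. B1 passes from C5 to O7, and boron now has three oxygen neighbours and no carbon neighbour. O7-C8 drops to a single bond, and O7 bridges B1 and C8. The new bond C9-C8 gives C9 three neighbours: C2, C8 and the methyl carbon. C2-C5 rises to a double bond, and C9-C2 is a double bond on the right, which leaves C2 double-bonded to both of its neighbours. C5 is the terminal methylene group of the allene. Reaction energies are differences between the separate, relaxed molecules of the two sides; both levels are run on one set of geometries, from B3LYP-D3(BJ)/def2-SVP; the comparison is of electronic energies in the gas phase. The reaction energy of this step is -50.3 kcal/mol at B3LYP-D3(BJ)/def2-SVP, -47.1 kcal/mol at ωB97M-V/def2-TZVP, a shift of +3.2 kcal/mol. Among the 34 steps counted for this class, shifts run from +2.9 kcal/mol to +4.7 kcal/mol in eight cases of ten, with a median of +3.8 kcal/mol; this step, one of those counted, lies inside that span. On a further step of the class, add 3.8 kcal/mol to its reaction energy at B3LYP-D3(BJ)/def2-SVP to estimate the one at ωB97M-V/def2-TZVP; 0.9 kcal/mol is the margin (how far that span reaches from its median); such a margin covers the move from one level to the other and says nothing of the error left at the second. This step by the rule: -50.3 kcal/mol plus 3.8 kcal/mol comes to -46.5 kcal/mol; the value computed at ωB97M-V/def2-TZVP is -47.1 kcal/mol, 0.6 kcal/mol away, inside the margin.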